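`C/[N:1]=[N+:5](\C)[N-:8]C.N#C[C:3]#[C:9]C#N>>C[N:1]1[N:5](C)[N:8](C)[C:9](C#N)=[C:3]1C#N`

`C/[N:1]=[N+:5](\C)[N-:8]C(=O)C(F)(F)F.N#C[C:3]#[C:9]C#N>>C[N:1]1[N:5](C)[N:8](C(=O)C(F)(F)F)[C:9](C#N)=[C:3]1C#N`

Each of the two reactions drawn here, read from left to right, is a 1,3-dipolar cycloaddition of an azimine to an alkyne.

Same in the methyl member and the trifluoroacetyl member: the alkyne and the azimine skeleton. The alkyne is dicyanoacetylene, with C3 and C9 joined by a triple bond and a cyano group on each. The azimine is a chain of three nitrogens, N1, N5 and N8. N1 carries a methyl group and is drawn double-bonded to N5. N5 carries a methyl group and the formal positive charge. N8 is singly bonded to N5 and carries the formal negative charge. In both members two bonds form, N1-C3 and N8-C9, so the two ends of the nitrogen chain close onto the two alkyne carbons. No bond breaks. N1-N5 drops to a single bond, and C3-C9 drops to a double bond. The one group that differs is the substituent on N8: a methyl group in the methyl member, and in the trifluoroacetyl member a trifluoroacetyl group, attached through its carbonyl carbon. N8 is one of the two nitrogens that gain a new bond, so the changed group sits directly on a reacting atom. Each product is a neutral five-membered ring of N1, N5, N8, C9 and C3, with a double bond between the two carbons and a cyano group on each. N1 and N5 keep their methyl groups, and N8 keeps the group it started with.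

Each structure is the one optimised in the gas phase, with the solvent model added by a single-point calculation; gaps of 1.0 kcal/mol or less are left uncalled; every barrier below is an electronic energy at B3LYP-D3(BJ)/def2-SVP; for either member a barrier is the height above the separated molecules.

For the methyl member the barrier in the gas phase is 3.8 kcal/mol, for the trifluoroacetyl member it is 3.0 kcal/mol, a gap of 0.8 kcal/mol: too close to call.

In a conductor-like polarizable continuum model of acetonitrile the barrier is 3.1 kcal/mol for the methyl member and 5.2 kcal/mol for the trifluoroacetyl member: the methyl member has the lower barrier, by 2.1 kcal/mol.

Going from the gas phase to the conductor-like model of acetonitrile, the barrier of the methyl member moves by -0.7 kcal/mol, that of the trifluoroacetyl member by +2.2 kcal/mol; the gap between the two, counted as the trifluoroacetyl member's barrier less the methyl member's, changes from -0.8 kcal/mol to +2.1 kcal/mol, by 2.9 kcal/mol.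

For the 354 pairs counted in this class, which 297 reactions make up, a gap moves by 1.1 kcal/mol in the median where a barrier moves by 3.7 kcal/mol (sizes alone), and by 2.1 kcal/mol or less in eight pairs of ten; of the 213 pairs with a called gap in the gas phase the order is the same in the conductor-like model of acetonitrile for 173, the other way round for 2 and too close to call for 38; this pair is among those counted.

With a further pair of the class in view, the gap in the gas phase carries over to the conductor-like model of acetonitrile as it is, within 2.1 kcal/mol in eight cases of ten; against a gap's 1.1 kcal/mol, a barrier's own median move is 3.7 kcal/mol: twice as much or more; what is counted is what the change of medium does to a pair's gap, not the error of the continuum model.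

For this pair the gap's move is 2.9 kcal/mol: beyond the 2.1 kcal/mol that covers eight cases of ten; the order of the two is too close to call in the gas phase and called in the conductor-like model of acetonitrile, with the methyl member the lower.

How often such an estimate holds was counted on some computed cases of the class; for further cases it may hold less often.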